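`FC(F)(F)c1cccc([C@H:2]2[CH:8]=[CH:3][CH:4]=[CH:9]2)c1`

Question: how does H2 travel from C2 to C9 in `FC(F)(F)c1cccc([C@H:2]2[CH:8]=[CH:3][CH:4]=[CH:9]2)c1`, where does the transition state lie on that path, and how high is the barrier?

Start with the structure as drawn. The reactant `FC(F)(F)c1cccc([CH:2]2[CH:8]=[CH:3][CH:4]=[CH:9]2)c1` holds a five-membered carbon ring. C2 is the one saturated ring atom. It carries H2 and the aryl group, and that aryl ring bears a trifluoromethyl group. C2 is bonded to C8 on one side and to C9 on the other. The two double bonds of the ring are drawn at C8-C3 and C4-C9, with C3-C4 as the single bond between them. In the product `FC(F)(F)c1cccc([C:2]2=[CH:8][CH:3]=[CH:4][CH2:9]2)c1` the hydrogen stands on C9, which is now the saturated atom, and the aryl group stands on a doubly bonded carbon. The changes can be read off directly. H2-C2 breaks. H2-C9 forms. C2-C8 rises to a double bond, and so does C3-C4. C8-C3 drops to a single bond, and C4-C9 drops to a single bond as well.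

What would one say from the structures alone? The forecaster pictured a hydrogen shift through one transition state, with H2 shared between the two neighbouring ring carbons. It reasoned that such a bridged arrangement would look nearly symmetric, so that the breaking and the forming bond should change together. The path was expected to run smoothly in one stage. The forecaster argued that the aryl ring would become conjugated with the ring's double bonds only in the product, so that the step should release energy. From this it concluded that the transition state would be early. The forecaster thought that the short way of the hydrogen between adjacent carbons should keep the barrier low for a shift of this kind, and that the trifluoromethyl group might trim it somewhat.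

Now the calculation, followed from the reactant end. Two conventions come in here: what follows is electronic energy at B3LYP-D3(BJ)/def2-SVP in the gas phase wherever nothing else is named, with each barrier counted from the minimum at the reactant end of the path, and the charges are IAO charges and the bond orders are of Wiberg's kind, in the IAO basis.

Look at where H2 stands near the start, and at its distance to each of the two carbons. 6% into the stretch of the path in which the bonds change, the electronic energy at B3LYP-D3(BJ)/def2-SVP in the gas phase stands at 9.3 kcal/mol above the minimum at the reactant end of the path; H2-C9 is 1.90 Å long (bond order 0.04), H2-C2 is 1.13 Å long (0.82).

The next thing to look at is the top of the profile, again with H2 and its two carbon neighbours. 51% into that stretch the energy stands at 23.3 kcal/mol; H2-C9 is 1.34 Å long (bond order 0.40), H2-C2 is 1.29 Å long (0.46). Where is the saddle point? The transition state lies at 51% of the stretch of the path in which the bonds change.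

On the position of that point, the blind forecast that the transition state would be early does not hold: judged by how far the bond changes have come, the transition state is central.

The two bonds to H2 can each be located by a midpoint of change. H2-C2 reaches half of its change at 51% of the stretch of the path in which the bonds change, and H2-C9 reaches half of its change at 54% of that stretch. Now the sequence. The blind forecast that the two bonds would change together along the path is left without a verdict here.

The forecast that the path would run in one stage holds: the path runs in one stage.

That leaves the height. The path's own top corresponds to a barrier in electronic energy above the minimum at the reactant end of the path at B3LYP-D3(BJ)/def2-SVP in the gas phase that comes to 23.3 kcal/mol. A single-point energy on the same geometries yields a barrier in electronic energy above the minimum at the reactant end of the path at ωB97M-V/def2-TZVP//B3LYP-D3(BJ)/def2-SVP in the gas phase that comes to 24.4 kcal/mol. As for the number put forward in advance, the blind forecast of 25.0 kcal/mol for the barrier in electronic energy above the minimum at the reactant end of the path at B3LYP-D3(BJ)/def2-SVP in the gas phase was 1.7 kcal/mol too high, which counts as a hit.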